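Notes to self on this step. At the reactant end there are two separate molecules, and the whole change as drawn is `C[N-:8][N+:1]#[C:6]c1cccc(Cl)c1.c1csc([CH:5]=[O:3])c1>>C[N:8]1[N:1]=[C:6](c2cccc(Cl)c2)[O:3][C@H:5]1c1cccs1`. Read the left side atom by atom. In `C[N-:8][N+:1]#[C:6]c1cccc(Cl)c1` a methyl group is bonded to N8, which carries the formal negative charge. N8 is bonded to N1, which carries the formal positive charge. N1 is triple-bonded to C6, and C6 bears the benzene ring with its chlorine in the meta position. In `[O:3]=[CH:5]c1cccs1` C5 is the aldehyde carbon, double-bonded to O3 and attached to the thiophene ring at the carbon next to sulfur.

On the right side, N8, N1, C6, O3 and C5 make up one five-membered ring, and the drawing has no formal charges. Two bonds form: C6-O3 and N8-C5. O3-C5 drops to a single bond. C6-N1 is drawn triple on the left and double on the right. Count the neighbours of C5: on the left it has O3, its hydrogen and the thiophene carbon; on the right it has O3, N8, its hydrogen and the thiophene carbon. C6 has N1 and the benzene ring on the left, and on the right it has O3 as well. The methyl group stays on N8 throughout.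

The step drawn here, read from left to right, is a 1,3-dipolar cycloaddition of a nitrile imine to a carbonyl group.

Two conventions for everything from here on. Unless the sentence names something else, read every energy as electronic energy at B3LYP-D3(BJ)/def2-SVP in the gas phase and every barrier as measured from the complex of the two partners. The bond orders are of Wiberg's kind, in the IAO basis and the charges are IAO charges.

On the way up, the distances to look at are C6-O3 and N8-C5. 25% into the stretch of the path in which the bonds change, the electronic energy at B3LYP-D3(BJ)/def2-SVP in the gas phase stands at 9.1 kcal/mol above the complex of the two partners; C6-O3 is 2.41 Å long (bond order 0.07), N8-C5 is 2.41 Å long (0.14).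

Where does the transition state lie? The transition state lies at 49% of the stretch of the path in which the bonds change.

How high is it? The climb comes to a 12.1 kcal/mol barrier above the complex of the two partners, in electronic energy at B3LYP-D3(BJ)/def2-SVP in the gas phase. Beside it stands an 11.4 kcal/mol barrier above the complex of the two partners, in electronic energy at ωB97M-V/def2-TZVP//B3LYP-D3(BJ)/def2-SVP in the gas phase.

How far have the two forming bonds changed at that saddle point? At the transition state the two forming bonds stand, on average, at 28% of their change in bond order; under 40% counts as early and over 60% as late, so it is early; the per cent of the stretch measures something else, the place on the way. The path has a single stage.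

What lengths and bond orders do C6-O3 and N8-C5 reach on the descent? 97% into the stretch of the path in which the bonds change, the electronic energy at B3LYP-D3(BJ)/def2-SVP in the gas phase stands at 26.9 kcal/mol below the complex of the two partners; C6-O3 is 1.44 Å long (bond order 0.96), N8-C5 is 1.56 Å long (0.90). At 97% of that stretch the path is not yet at its end: the energy there lies 12.3 kcal/mol above the minimum at the product end of the path. The step has a reaction energy that comes to -39.2 kcal/mol between the minima at the two ends of the path, in electronic energy at B3LYP-D3(BJ)/def2-SVP in the gas phase. For steps much like this one the more reliable ωB97M-V/def2-TZVP puts the reaction energy about 10 kcal/mol lower than B3LYP-D3(BJ)/def2-SVP does, which would make it about -49 kcal/mol for this step.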